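`F[C:6](=[CH2:3])[CH:7]=[O:9].C1C[CH:5]=[CH:1]1`

A fluorine sits on C6 of `F[C:6](=[CH2:3])[CH:7]=[O:9]`, an unsaturated aldehyde, with the bare methylene end C3 on one side and the aldehyde carbon C7 on the other; O9 is the aldehyde oxygen. The other molecule, `C1C[CH:5]=[CH:1]1`, is cyclobutene, a four-membered carbon ring in which C1 and C5 are the two alkene carbons, each carrying one hydrogen. The step as drawn is `F[C:6](=[CH2:3])[CH:7]=[O:9].C1C[CH:5]=[CH:1]1>>F[C:6]1=[CH:7][O:9][C@@H:5]2CC[C@@H:1]2[CH2:3]1`. The step drawn here, read from left to right, is a hetero-Diels-Alder reaction of a heterodiene with an alkene. On the product side, `F[C:6]1=[CH:7][O:9][C@@H:5]2CC[C@@H:1]2[CH2:3]1` is a single bicyclic molecule. Two bonds form, C3-C1 and O9-C5, and they close a six-membered ring of C3, C6, C7, O9, C5 and C1. That ring is fused to the four-membered ring at C1-C5. C3-C6, C7-O9 and C1-C5 each drop to a single bond, and C6-C7 rises to a double bond. The aldehyde is gone: O9 is now a ring ether oxygen between C7 and C5, and the fluorine-bearing C6 is an alkene carbon. The geometries come from B3LYP-D3(BJ)/def2-SVP and stay the same at both levels; electronic energies in the gas phase are used throughout; by reaction energy is meant the difference between the separate, relaxed molecules of the two sides. At B3LYP/def2-SVP this step's reaction energy is -29.3 kcal/mol; at B3LYP-D3(BJ)/def2-SVP it is -35.8 kcal/mol: the reaction energy shifts by -6.5 kcal/mol. Among the 174 steps counted for this class, the median shift is -6.8 kcal/mol, with eight of ten between -8.8 kcal/mol and -5.6 kcal/mol; among those counted, this step lies inside that span. Given a further step of the class, take 6.8 kcal/mol off the value at B3LYP/def2-SVP, and the result estimates that step's reaction energy at B3LYP-D3(BJ)/def2-SVP, with a margin of 2.0 kcal/mol, as far as that span reaches from the median; it is the shift's spread that the margin measures: how near either level comes to the true value is another matter. This step by the rule: -29.3 kcal/mol less 6.8 kcal/mol comes to -36.1 kcal/mol; at B3LYP-D3(BJ)/def2-SVP the calculation gives -35.8 kcal/mol, 0.3 kcal/mol away, inside the margin.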